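Here is the drawn structure: `[H]/N=C1\N[C@](C)(c2cccc(Nc3ccc(C4CC4)nc3)c2Cl)CC(=O)[N:7]1[C@H:8]1[CH2:1][CH2:2][O:6][C@@H:4]([CH3:5])[CH2:3]1`. Start at the far end, with a cyclopropyl group on a pyridine ring. An amine nitrogen joins that pyridine to a chlorinated benzene ring, and the benzene ring hangs from a quaternary carbon that also carries a methyl group. That carbon sits in a cyclic guanidine ring with an imine and a carbonyl, and the ring nitrogen N7 bonds to C8 of the last ring. The step is a tetrahydropyran ring passing out of its chair. Trace that ring as C4-C3-C8-C1-C2-O6, with O6 closing back onto C4. It has two substituents: methyl C5 on C4 and the whole guanidine ring through C8-N7, while C1, C2 and C3 are bare methylene carbons. Geometries and energies are those of OrbMol v2, a neural network potential. The drawing fixes the stereocentres at C4 and C8 and leaves the ring shape open. How do C5 and N7 stand at the start? Where does the ring go, and what happens to its pucker on the way? What does the trip cost, and where does it end up? In the chair, C5 on C4 is equatorial and N7 on C8 is equatorial. A chair lies at the start and a boat-like form at the end. The potential was built to copy ωB97M-V in def2-TZVPD. The total pucker of the ring reads 0.56 Å at the saddle point, against 0.58 Å in the chair and 0.73 Å in the boat-like form. Gas-phase electronic energy is meant, measured from the starting form. The ring makes a climb of 9.2 kcal/mol to the saddle point. A single initial conformer underlies the barrier. That leaves a return barrier of 4.3 kcal/mol. Counted from the start, the final form is 4.9 kcal/mol higher. Other ways out of this chair, and the other chair, were not computed.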